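`C[C:8]1=[CH:6]O[CH:5](O)[C:9]1=O`

A: Start with the bonds. C5-C6 forms and C5-C9 breaks. That is the whole change of connectivity on going from `C[C:8]1=[CH:6]O[CH:5](O)[C:9]1=O` to `C[C:8](=[C:9]=O)[CH:6]1O[CH:5]1O`.

B: Read it off the ring for me. Where does C5 sit?

A: C5 carries the hydroxyl group and is joined to the ring oxygen and to the carbonyl carbon C9. C6 is joined to the same ring oxygen on the other side, and to C8, which bears the methyl group. Once C5 is attached to C6, these two carbons and the oxygen make a three-membered ring.

B: And what remains of C9?

A: C9 keeps its oxygen and its link to C8. C9-C8 rises to a double bond, and C8-C6 drops to a single bond. The product has a ketene unit hanging on an epoxide ring.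

B: So C5 migrates from C9 to C6. Which atoms take part at the saddle point?

A: At the saddle point the reacting atoms C5, C6, C8 and C9 form a ring of four atoms. The saddle point and the minima on both sides were optimised at B3LYP-D3(BJ)/def2-SVP.

B: How high is the barrier there, and what do the other levels give as single points?

A: The convention comes before any energy: what follows is electronic energy at B3LYP-D3(BJ)/def2-SVP in the gas phase wherever nothing else is named, with each barrier counted from the minimum at the reactant end of the path. For this migration, with the saddle point and the minima on both sides kept as optimised at B3LYP-D3(BJ)/def2-SVP, the barrier in electronic energy above the minimum at the reactant end of the path in the gas phase comes to 84.6 kcal/mol at B3LYP-D3(BJ)/def2-SVP, 84.1 kcal/mol at B3LYP/def2-SVP, 83.3 kcal/mol at M06-2X/def2-TZVP and 84.2 kcal/mol at ωB97M-V/def2-TZVP.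

B: What about the reaction energy?

A: At the level of the optimisation the calculation finds a reaction energy of 33.7 kcal/mol in electronic energy between the minima at the two ends of the path at B3LYP-D3(BJ)/def2-SVP in the gas phase. The next single point yields a reaction energy of 32.9 kcal/mol in electronic energy between the minima at the two ends of the path at B3LYP/def2-SVP//B3LYP-D3(BJ)/def2-SVP in the gas phase. Then comes a reaction energy of 29.2 kcal/mol in electronic energy between the minima at the two ends of the path at M06-2X/def2-TZVP//B3LYP-D3(BJ)/def2-SVP in the gas phase. The remaining level has a reaction energy of 31.2 kcal/mol in electronic energy between the minima at the two ends of the path at ωB97M-V/def2-TZVP//B3LYP-D3(BJ)/def2-SVP in the gas phase.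

B: Now the shifts of the barrier, in the same order of levels.

A: Set against B3LYP-D3(BJ)/def2-SVP, B3LYP/def2-SVP//B3LYP-D3(BJ)/def2-SVP moves the barrier, counted from the minimum at the reactant end of the path, by 0.5 kcal/mol, which counts as about the same, both in electronic energy in the gas phase. Set against B3LYP-D3(BJ)/def2-SVP, M06-2X/def2-TZVP//B3LYP-D3(BJ)/def2-SVP lowers the barrier, counted from the minimum at the reactant end of the path, by 1.2 kcal/mol, both in electronic energy in the gas phase. Set against B3LYP-D3(BJ)/def2-SVP, ωB97M-V/def2-TZVP//B3LYP-D3(BJ)/def2-SVP moves the barrier, counted from the minimum at the reactant end of the path, by 0.4 kcal/mol, which counts as about the same, both in electronic energy in the gas phase.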